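The forecaster could see the structures, the bonds that change, the level and the medium; it could see no number of the calculation. The step as drawn is `O[CH2:8][CH3:1].CC=[C:2]=[NH:7]>>O[CH:8]=[CH2:1].C/C=[CH:2]/[NH2:7]`. Here partner A is `[CH3:1][CH2:8]O`, which bears C1, H8, H1 and C8, and partner B is `CC=[C:2]=[NH:7]`, which bears C2 and N7. C8 carries the hydroxyl group, C1 is its neighbouring carbon, and C2 is the central carbon of the cumulene, bonded to N7. C2-H8 and N7-H1 form, while C8-H8 and C1-H1 break. H8 passes from C8 to C2, H1 passes from C1 to N7, and the reacting atoms form a ring of six atoms at the transition state.

How should the two transfers compare? The forecaster reasoned that the oxygen lone pairs would weaken C8-H8 and make H8 hydride-like. It expected C2 to receive that hydrogen as the electrophilic centre of the cumulene. H1 would leave an unactivated methyl carbon for a basic nitrogen, and the forecaster judged that to be the poorer part of the event. The forecaster concluded that the polarities of the two transfers would be reasonably matched, and that the transition state should be central.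

What lengths should the saddle point have? The forecaster expected C8-H8 to be stretched there. It expected C2-H8 to be still long. It guessed a length for each of the two bonds.

How high should the climb be? The forecaster reasoned that two strong carbon-hydrogen bonds would stretch at once in a cycle of this kind. It concluded that they should set the barrier above the complex, and it guessed a figure for that barrier.

Now the path itself. The path has a single stage.

How far has H8 travelled from C8? The path opens with C8-H8 at 1.11 Å at the reactant end of the path, and the saddle point has C8-H8 at 1.49 Å at the transition state. The forecast of 1.38 Å for C8-H8 was 0.11 Å too short.

Where has H8 arrived on the side of C2? The path closes with C2-H8 at 1.10 Å at the product end of the path, and the saddle point has C2-H8 at 1.25 Å at the transition state. The forecast of 1.42 Å for C2-H8 was 0.17 Å too long.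

The second hydrogen comes next. The saddle point has C1-H1 at 1.24 Å and N7-H1 at 1.49 Å. C8-H8 at the transition state, 1.49 Å, is longer than C1-H1, 1.24 Å.

How far have the bonds come? Bond orders are Wiberg bond orders in the IAO basis and charges are IAO charges, at B3LYP-D3(BJ)/def2-SVP. The two bonds between heavy atoms show a C8-C1 bond order of 1.24 at the transition state and a C2-N7 bond order of 1.47. C8-H8 stands at 62% of its change in bond order, and C2-H8 stands at 61% of its change in bond order. C1-H1 stands at 35% of its change in bond order, and N7-H1 stands at 34% of its change in bond order. The four forming and breaking bonds have made 48% of their change in bond order on average, with a synchronicity of 0.81 at the transition state. The blind forecast that the transition state would be central holds: the saddle point is central.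

What does the climb cost? What follows is electronic energy at ωB97M-V/def2-TZVP on geometries from B3LYP-D3(BJ)/def2-SVP in the gas phase wherever nothing else is named, with each barrier counted from the complex of the two partners. The step as a whole comes with a -8.6 kcal/mol reaction energy in electronic energy between the minima at the two ends of the path at ωB97M-V/def2-TZVP//B3LYP-D3(BJ)/def2-SVP in the gas phase. The first cost on the way up is 48.5 kcal/mol of electronic energy to distort partner A into its transition-state shape at B3LYP-D3(BJ)/def2-SVP in the gas phase. The second is 25.1 kcal/mol of electronic energy to distort partner B into its transition-state shape at B3LYP-D3(BJ)/def2-SVP in the gas phase. Against them stands an electronic interaction energy of -33.9 kcal/mol between the two distorted partners at the transition state at B3LYP-D3(BJ)/def2-SVP in the gas phase. The 48.5 kcal/mol of electronic energy to distort partner A, the 25.1 kcal/mol of electronic energy to distort partner B and the electronic interaction energy of -33.9 kcal/mol between them add up to the barrier of 39.7 kcal/mol in electronic energy above the separated molecules at B3LYP-D3(BJ)/def2-SVP in the gas phase. The step itself carries a 53.6 kcal/mol barrier in electronic energy above the complex of the two partners at ωB97M-V/def2-TZVP//B3LYP-D3(BJ)/def2-SVP in the gas phase. The blind forecast of 42.0 kcal/mol for the barrier in electronic energy above the complex of the two partners at ωB97M-V/def2-TZVP//B3LYP-D3(BJ)/def2-SVP in the gas phase was 11.6 kcal/mol too low.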